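`CCC(=O)c1ccc([CH2:4][c:9]2[n:1][o:5][c:2](=O)[o:3]2)cc1`

Notes to self, starting from the drawing: C4 is a methylene carbon with two hydrogens, and it stands between a benzene ring and C9 of a five-membered ring. Para to C4 on that benzene ring sits a propanoyl group, an ethyl ketone. The whole step, with labels on the reacting atoms: `CCC(=O)c1ccc([CH2:4][c:9]2[n:1][o:5][c:2](=O)[o:3]2)cc1>>CCC(=O)c1ccc([CH2:4][N:1]=[C:9]=[O:3])cc1.O=[C:2]=[O:5]`. The step drawn here, read from left to right, is a loss of carbon dioxide from a dioxazolone to an isocyanate (the Lossen type).

Left side, one molecule. Going round the five-membered ring gives C9, N1, O5, C2, O3 and back to C9: two carbons, one nitrogen, two oxygens. C9 carries the methylene C4 as its substituent and has N1 and O3 as its ring neighbours. N1 has no substituent and is bonded to O5, which gives the ring its nitrogen-oxygen link. C2 stands between O5 and O3 and carries a carbonyl oxygen outside the ring, an atom with no label.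

Right side, two molecules. One is the isocyanate: C4 is bonded to N1, and N1, C9 and O3 stand in a row joined by two double bonds. The other is carbon dioxide, with C2 double-bonded to O5 and to the unlabelled oxygen.

C4-N1 is the one new bond. C4-C9, N1-O5 and C2-O3 break, and the ring is gone. C4 passes from C9 to N1, and C9 is left with no carbon neighbour. C9-O3 rises to a double bond, and O5-C2 rises to a double bond.

Each reaction energy is taken between the separate, relaxed molecules of the two sides; the energies are electronic, in the gas phase; one set of geometries, optimised at B3LYP-D3(BJ)/def2-SVP, serves both levels. This step's reaction energy reads -42.1 kcal/mol at B3LYP/def2-SVP and -38.7 kcal/mol at B3LYP-D3(BJ)/def2-SVP; the shift is +3.4 kcal/mol. Among the 256 steps counted for this class, the shift has a median of +3.5 kcal/mol, eight of ten from +3.2 kcal/mol to +4.2 kcal/mol; this step, one of those counted, lies inside that span. Given a further step of the class, the class's rule gives that step's reaction energy at B3LYP-D3(BJ)/def2-SVP as the one at B3LYP/def2-SVP plus 3.5 kcal/mol, usually to within 0.7 kcal/mol, that span's farthest reach from its median; it is the shift's spread that the margin measures: how near either level comes to the true value is another matter. Applied to this step, the rule turns -42.1 kcal/mol into -38.6 kcal/mol (plus 3.5 kcal/mol); at B3LYP-D3(BJ)/def2-SVP the calculation gives -38.7 kcal/mol; the two values lie 0.1 kcal/mol apart, inside the margin.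

How often such an estimate holds was counted on some computed cases of the class; for further cases it may hold less often.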